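`C/[N+:7]([O-:9])=[CH:6]/c1ccccc1Cl.N#CC[C:4]#[CH:5]`

The question is what exchanging the 3-furyl group on C4 for a cyanomethyl group does to the barrier and the transition state of this cycloaddition of a nitrone to a terminal alkyne.

As drawn, `C/[N+:7]([O-:9])=[CH:6]/c1ccccc1Cl.N#CC[C:4]#[CH:5]>>C[N:7]1[O:9][CH:5]=[C:4](CC#N)[C@@H:6]1c1ccccc1Cl` has a chlorophenyl group on C6 and a methyl group on N7, with O9 bonded to N7. In the alkyne `[CH:5]#[C:4]CC#N`, C5 bears only hydrogen and C4 bears the cyanomethyl group. The 3-furyl member uses the alkyne `[CH:5]#[C:4]c1ccoc1`, with the ring on C4 in place of that group. The varied group sits directly on C4, one of the two alkyne carbons that take up a new bond: C6-C4 forms and O9-C5 forms, and a ring of five atoms closes.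

The forecaster expected conjugation of the ring with the triple bond to help at C4. It reasoned that this conjugation would be partly sacrificed on rehybridization at C4 and that the ring would sit close to the chlorophenyl group on C6. The forecaster expected the cyanomethyl group to lose no conjugation on bending and to keep the triple bond reasonably electrophilic. The forecaster concluded that the penalties of the ring would slightly outweigh its benefit and that the cyanomethyl member would have the lower barrier. It also reasoned that the benefit would partly cancel the cost and that the gap should be slim.

Unless the sentence names something else, read every energy as electronic energy at ωB97M-V/def2-TZVP on geometries from B3LYP-D3(BJ)/def2-SVP in the gas phase and every barrier as measured from the separated molecules. As to direction, the blind forecast that the cyanomethyl member would have the lower barrier holds: the barrier in electronic energy above the separated molecules at ωB97M-V/def2-TZVP//B3LYP-D3(BJ)/def2-SVP in the gas phase for the cyanomethyl member, 12.3 kcal/mol, is lower than that for the 3-furyl member, 15.4 kcal/mol. The blind forecast of 1.5 kcal/mol for the gap by which the cyanomethyl member would lie below the other, both barriers taken in electronic energy above the separated molecules at ωB97M-V/def2-TZVP//B3LYP-D3(BJ)/def2-SVP in the gas phase, came out 1.6 kcal/mol too small, which counts as a hit. For the exchange of the 3-furyl group for the cyanomethyl group, the barrier in electronic energy above the separated molecules at ωB97M-V/def2-TZVP//B3LYP-D3(BJ)/def2-SVP in the gas phase of the cyanomethyl member lies 3.1 kcal/mol below that of the 3-furyl member.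

The transition states come next. The bond orders are of Wiberg's kind, in the IAO basis and the charges are IAO charges, at B3LYP-D3(BJ)/def2-SVP. The transition state is early in both members.

C4 carries the varied group. The next bond to ask about is C6-C4. C6-C4 at the transition state of the cyanomethyl member, 2.24 Å, is shorter than that bond at the transition state of the 3-furyl member, 2.29 Å. The other new bond joins O9 to the terminal carbon C5. O9-C5 at the transition state of the 3-furyl member, 1.93 Å, is shorter than that bond at the transition state of the cyanomethyl member, 2.00 Å. At the transition state of the cyanomethyl member, O9-C5 and C6-C4 are about equally far along. For the four atoms that take up the new bonds, the two members are about the same in the charge on C6, the charge on O9, the charge on C4 and the charge on C5, all at the transition state.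

At the end of the step stand the two ring products, and the reaction energy in electronic energy between the separate, relaxed molecules of the two sides at ωB97M-V/def2-TZVP//B3LYP-D3(BJ)/def2-SVP in the gas phase for the 3-furyl member, -47.1 kcal/mol, is higher than that for the cyanomethyl member, -50.3 kcal/mol. A second pair of barriers completes the comparison: the barrier in electronic energy above the separated molecules at B3LYP-D3(BJ)/def2-SVP in the gas phase for the cyanomethyl member, 7.5 kcal/mol, is lower than that for the 3-furyl member, 10.7 kcal/mol.

How does the barrier go with the O9-C5 distance at the transition state in this pair?

In this pair the lower barrier in electronic energy above the separated molecules at ωB97M-V/def2-TZVP//B3LYP-D3(BJ)/def2-SVP in the gas phase goes with the longer O9-C5 distance at the transition state.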